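`Cc1cccc([C:6]#[N+:2][S-:7])c1.CS[C:1]#[CH:5]>>CS[c:1]1[s:7][n:2][c:6](-c2cccc(C)c2)[cH:5]1`

`Cc1cccc([C:6]#[N+:2][S-:7])c1.Cl[C:1]#[CH:5]>>Cc1cccc(-[c:6]2[n:2][s:7][c:1](Cl)[cH:5]2)c1`

One class holds both reactions shown: taken from left to right as drawn, either one is a 1,3-dipolar cycloaddition of a nitrile sulfide to an alkyne.

Both reactions start from one and the same nitrile sulfide, `Cc1cccc([C:6]#[N+:2][S-:7])c1`, in which C6 is triple-bonded to N2, N2 bears S7, and C6 carries an aryl ring with a methyl group. The drawing places a formal positive charge on N2 and a formal negative charge on S7. Beside this molecule, each left-hand side holds a terminal alkyne, in which C5 bears hydrogen and C1 bears the varied group: `[CH:5]#[C:1]SC` in the methylthio member, `[CH:5]#[C:1]Cl` in the chloro member. Each right-hand side is a single molecule, `CS[c:1]1[cH:5][c:6](-c2cccc(C)c2)[n:2][s:7]1` in the methylthio member and `Cc1cccc(-[c:6]2[cH:5][c:1](Cl)[s:7][n:2]2)c1` in the chloro member, with a five-membered ring of one sulfur, one nitrogen and three carbon atoms. The right-hand side has two bonds that the left-hand side has not: C6-C5 and S7-C1. No bond of the left-hand side breaks. C6-N2 and C5-C1 are drawn as triple bonds on the left-hand side and as ring bonds on the right-hand side. The one group that is changed is the substituent on C1: a methylthio group, attached through its sulfur atom, in the methylthio member, and a chlorine atom in the chloro member. On each side of both reactions this group stands directly on C1, an atom whose bonds change; on the right-hand side, C1 is the ring carbon bonded to S7 and C5.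

At neither level is a structure relaxed again: reactants and products stand as optimised at B3LYP-D3(BJ)/def2-SVP; which member has the lower, that is the more negative, reaction energy is said only for differences above 1.0 kcal/mol; for both members the reaction energy is taken between the separate, relaxed molecules of the two sides, right-hand side less left-hand side; the four reaction energies are electronic energies, computed for the gas phase.

Taken at B3LYP-D3(BJ)/def2-SVP, the reaction energy is -81.0 kcal/mol in the methylthio member's case and -83.7 kcal/mol in the chloro member's; the chloro member's reaction energy is the lower of the two, by 2.7 kcal/mol.

The methylthio member's reaction energy at ωB97M-V/def2-TZVP amounts to -86.2 kcal/mol, the chloro member's to -90.1 kcal/mol, so that the chloro member lies 3.9 kcal/mol lower.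

On paper, the chloro member's reaction forwards and the methylthio member's backwards add up to an exchange, whose energy is the chloro member's reaction energy less the methylthio member's.

The step from B3LYP-D3(BJ)/def2-SVP to ωB97M-V/def2-TZVP changes the reaction energy of the methylthio member by -5.2 kcal/mol and that of the chloro member by -6.4 kcal/mol: the difference goes from -2.7 kcal/mol to -3.9 kcal/mol, a change of 1.2 kcal/mol.

For this class the count runs over 363 pairs, which draw on 281 reactions: by size, reaction energies shift by 6.6 kcal/mol in the median and differences change by 0.5 kcal/mol; eight in ten differences change by no more than 1.1 kcal/mol; a lower member is named at B3LYP-D3(BJ)/def2-SVP in 186 pairs; at ωB97M-V/def2-TZVP that member stays lower in 164, gives way in 6, and the call is too close in 16; this pair was itself counted.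

If a further pair from the class is to be judged, take the difference at ωB97M-V/def2-TZVP to be its value at B3LYP-D3(BJ)/def2-SVP: within 1.1 kcal/mol of that value eight times out of ten; of the 186 ranked pairs the ranking survives in 164; for a single reaction energy the median shift is 6.6 kcal/mol, two times the difference's 0.5 kcal/mol or more; agreement between the two settings is counted; the accuracy of either level is a separate matter.

This pair: a change of 1.2 kcal/mol in the difference, outside the 1.1 kcal/mol that covers eight pairs in ten; and the chloro member keeps the lower reaction energy from B3LYP-D3(BJ)/def2-SVP to ωB97M-V/def2-TZVP.

How often such an estimate holds was counted on some computed cases of the class; for further cases it may hold less often.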